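`Fc1ccc([N:5]=[N+:3]=[N-:2])cc1.C[C:9]([N+](=O)[O-])=[CH2:7]`

Take a look at this pair with me, and start with what you can read straight off the drawing. On the left you have an azide: N5 carries a phenyl ring with a fluorine para to it, N3 is the central nitrogen, and N2 is the terminal one, with no substituent at all. On the right you have an alkene with two different ends. C9 carries a methyl group and a nitro group, so it has no hydrogen, while C7 is a methylene end with two hydrogens. Here is the reaction as drawn: `Fc1ccc([N:5]=[N+:3]=[N-:2])cc1.C[C:9]([N+](=O)[O-])=[CH2:7]>>C[C@@:9]1([N+](=O)[O-])[N:2]=[N:3][N:5](c2ccc(F)cc2)[CH2:7]1`. As drawn, from left to right, this step is a 1,3-dipolar cycloaddition of an azide to an alkene.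

Now read the right-hand side with me. Two bonds form, N5-C7 and N2-C9. So the nitrogen with the aryl group ends up on the methylene carbon, and the terminal nitrogen ends up on the carbon with the methyl and nitro groups. C7-C9 drops to a single bond, and N5-N3 drops to a single bond as well. In the product you find N2 and N3 joined by a double bond. The product holds a five-membered ring of three nitrogens and two carbons. C9 there has four different neighbours, and the drawing gives it one configuration. The fluorine, the phenyl ring, the methyl group and the nitro group take part in no drawn bond change.

Now we walk the path from the reactant end, and you need two conventions for that. Energies are given in electronic energy at B3LYP-D3(BJ)/def2-SVP in the gas phase, unless something else is named, and a barrier is counted from the complex of the two partners. The bond orders are of Wiberg's kind, in the IAO basis. Keep your eye on N5-C7 and N2-C9: at 1% of the stretch of the path in which the bonds change the electronic energy at B3LYP-D3(BJ)/def2-SVP in the gas phase is 7.8 kcal/mol above the complex of the two partners, with N5-C7 at 2.46 Å (bond order 0.07), N2-C9 at 2.64 Å (0.04).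

Where does the transition state lie? The transition state lies at 43% of the stretch of the path in which the bonds change. How high is it? The calculation finds a barrier in electronic energy above the complex of the two partners at B3LYP-D3(BJ)/def2-SVP in the gas phase that comes to 18.5 kcal/mol. Right beside it stands a barrier in electronic energy above the complex of the two partners at ωB97M-V/def2-TZVP//B3LYP-D3(BJ)/def2-SVP in the gas phase that comes to 21.4 kcal/mol. How far have the bond changes come at that point? Judged by how far the bond changes have come at the transition state, 36% on average (under 40% early, over 60% late), the transition state is early; the per cent of the stretch says where it lies on the way, which is another measure. Along the path the bonds change in one stage.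

Now look once more at N5-C7 and N2-C9: at 77% of the stretch of the path in which the bonds change the electronic energy at B3LYP-D3(BJ)/def2-SVP in the gas phase is 3.7 kcal/mol above the complex of the two partners, with N5-C7 at 1.66 Å (bond order 0.82), N2-C9 at 1.87 Å (0.69). At 77% of that stretch the path is not yet at its end: the energy there lies 23.2 kcal/mol above the minimum at the product end of the path. For the whole step, the calculation has a reaction energy in electronic energy between the minima at the two ends of the path at B3LYP-D3(BJ)/def2-SVP in the gas phase that comes to -19.5 kcal/mol.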